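Let us read the two drawings before anything else. The imine `C[N:9]=[CH2:8]` has a methyl group on N9 and a bare methylene end at C8. Its partner `NC(=O)[C:7](=[O:5])[CH3:3]` has a ketone carbon, C7, that carries O5, with a primary amide group on one side and the methyl carbon C3 on the other; H3 is one of the hydrogens on C3. The product is `C[N:9]([O:5][C:7](C(N)=O)=[CH2:3])[CH3:8]`.

What has to happen is read from the labels. C3-H3 breaks and C8-H3 forms, which makes C8 a methyl carbon. N9-O5 forms, which joins the two molecules. C7-C3 rises to a double bond, C7-O5 drops to a single bond, and C8-N9 drops to a single bond. At the saddle point the reacting atoms C3, H3, C8, N9, O5 and C7 form a ring of six atoms.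

Now the open questions. How high is the barrier for this step? And how does the answer depend on the level that we ask, when all the geometries come from one optimisation and every further level is a single point on them?

We fix the convention on the board: energies are given in electronic energy at B3LYP-D3(BJ)/def2-SVP in the gas phase, unless something else is named, and a barrier is counted from the separated molecules. For the geometry's own level we write down a barrier of 48.2 kcal/mol in electronic energy above the separated molecules at B3LYP-D3(BJ)/def2-SVP in the gas phase.

Then we take the two others in turn. The next entry on the board is a barrier of 58.1 kcal/mol in electronic energy above the separated molecules at M06-2X/def2-TZVP//B3LYP-D3(BJ)/def2-SVP in the gas phase. Against the starting value, going from B3LYP-D3(BJ)/def2-SVP to M06-2X/def2-TZVP//B3LYP-D3(BJ)/def2-SVP, in electronic energy in the gas phase, raises the barrier, counted from the separated molecules, by 9.9 kcal/mol.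

The remaining entry is a barrier of 58.2 kcal/mol in electronic energy above the separated molecules at ωB97M-V/def2-TZVP//B3LYP-D3(BJ)/def2-SVP in the gas phase. Here, going from B3LYP-D3(BJ)/def2-SVP to ωB97M-V/def2-TZVP//B3LYP-D3(BJ)/def2-SVP, in electronic energy in the gas phase, raises the barrier, counted from the separated molecules, by 10.0 kcal/mol.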